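Consider the case `CC(C)(C)/[N:8]=[CH:9]/[CH:7]=[CH:4]\[O:3][C:5](C)=O>>CC(C)(C)[N:8]([C:5](C)=O)/[CH:9]=[CH:7]\[CH:4]=[O:3]`. On first sight of the structures the forecaster pictured the imine nitrogen N8 reaching along the conjugated chain to the ester carbonyl carbon C5 as the ester oxygen O3 let go of it. The forecaster assumed that the Z double bond and the E imine would already hold the nitrogen and the carbonyl carbon on the same side of the chain. The forecaster reasoned that trading an ester for an amide would supply a strong driving force, and that this would lower the barrier. The forecaster also reasoned that the imine nitrogen would be only a modest nucleophile, and that electrons would have to reorganize over the whole ring in one motion. The forecaster inferred a figure for the barrier from these opposing pulls. At the transition state C5 should be close to tetrahedral with both partial bonds long. The forecaster guessed a length for each of them, with the bond to O3 stretched from its normal ester length. Formation of the one bond and cleavage of the other were expected to be comparably advanced, and that should make the transition state central.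

The step drawn here, read from left to right, is a 1,5-shift of an acyl group from oxygen to nitrogen.

The drawing fixes what has to change: N8-C5 forms and O3-C5 breaks. Along the chain, C9-C7 and C4-O3 each rise to a double bond, and N8-C9 and C7-C4 each drop to a single bond. For the analysis of these bonds, the charges are IAO charges and the bond orders are of Wiberg's kind, in the IAO basis, at B3LYP-D3(BJ)/def2-SVP. The path has a single stage, and along the path N8-C5 and O3-C5 change together.

How high is the climb? Energies are given in electronic energy at ωB97M-V/def2-TZVP//B3LYP-D3(BJ)/def2-SVP in the gas phase, unless something else is named, and a barrier is counted from the reactant at its lowest located minimum. The calculation gives a barrier of 17.1 kcal/mol in electronic energy above the reactant at its lowest located minimum at ωB97M-V/def2-TZVP//B3LYP-D3(BJ)/def2-SVP in the gas phase. The blind forecast of 27.0 kcal/mol for the barrier in electronic energy above the reactant at its lowest located minimum at ωB97M-V/def2-TZVP//B3LYP-D3(BJ)/def2-SVP in the gas phase lies 9.9 kcal/mol over the calculated value.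

Next comes the geometry of the two bonds that carry the shift. For the forming bond the path has N8-C5 measuring 1.43 Å at the product end of the path and N8-C5 measuring 1.84 Å at the transition state. The forecast of 2.00 Å for N8-C5 is 0.16 Å longer than the calculated value. For the bond to the ester oxygen the path has O3-C5 measuring 1.40 Å at the reactant end of the path and O3-C5 measuring 1.62 Å at the transition state. The forecast of 1.75 Å for O3-C5 is 0.13 Å longer than the calculated value and counts as a hit.

The bond orders complete the description of this structure. The computed saddle region has an N8-C5 bond order of 0.50 and an O3-C5 bond order of 0.61. Along the chain stand a C9-C7 bond order of 1.23 and a C4-O3 bond order of 1.32. The remaining chain bonds show an N8-C9 bond order of 1.66 and a C7-C4 bond order of 1.52. Measured against the two ends of the path, N8-C5 has covered 45% of the way to its product bond order, and O3-C5 has covered 37% of the way to its product bond order. On average the two forming and breaking bonds stand at 41% of their change in bond order. The blind forecast that the transition state would be central holds: the transition state is central.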